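The labels in `C[CH:9]=[C:3]=O.CC(C)(C)[CH:7]=[O:1]>>CC(C)(C)[C@@H:7]1[C@@H:9](C)[C:3](=O)[O:1]1` name the bonds that have to be made and broken. As drawn, from left to right, this step is a [2+2] cycloaddition of a ketene with a carbonyl compound to a beta-lactone. Two bonds form: C9-C7 joins the two carbon termini of the reacting double bonds, and C3-O1 joins the central carbon of the ketene to the aldehyde oxygen. C9-C3 drops to a single bond, and C7-O1 drops to a single bond. Both are drawn double on the left, and no drawn connection between atoms disappears from one side to the other. The left side holds two molecules. The ketene is methylketene, in which C3 is doubly bonded to C9 and to an unlabelled oxygen, and C9 bears the methyl group. The carbonyl compound is pivalaldehyde, an aldehyde with the tert-butyl group on its carbonyl carbon C7 and with O1 as its carbonyl oxygen. The right side holds one molecule, a cyclic ester with a four-membered ring. Its ring runs from O1 to C3, on to C9, on to C7 and back to O1. The unlabelled oxygen is the carbonyl oxygen of the ester on C3, and O1 is its ring oxygen. The methyl group and the tert-butyl group stand on neighbouring ring carbons. C7 and C9 are stereocentres of the product, each drawn with a defined configuration. A reaction energy here is the product side's energy less the reactant side's, taken between the separate, relaxed molecules of the two sides; in this class two molecules become one; everything here is at B3LYP-D3(BJ)/def2-SVP in the gas phase, the geometries and harmonic frequencies too. This step's reaction energy: -33.9 kcal/mol in electronic energy, -29.0 kcal/mol with zero-point energy; the correction is +4.9 kcal/mol. Every vibration keeps some energy even at absolute zero, its zero-point energy; one molecule made from two has more vibrations than the two had together. Over 22,029 computed steps of every class in which two molecules become one (up to 28 non-hydrogen atoms), the corrections have their median at +4.5 kcal/mol; +3.4 kcal/mol to +5.6 kcal/mol holds four in five; a step of an unknown class can go by this: add 4.5 kcal/mol to its electronic reaction energy, give or take 1.1 kcal/mol. That count is mostly of cycloadditions, though, and a whole class of any kind can lie outside its margin. Narrowed to this class (383 counted steps) the median correction is +4.8 kcal/mol and four in five fall between +4.2 kcal/mol and +5.2 kcal/mol; this step lies inside that range. To estimate the reaction energy with zero-point energy of a further step of this class, add 4.8 kcal/mol to its electronic reaction energy and allow 0.6 kcal/mol (how far that range reaches from its median); what the margin covers is the correction's spread, not the error of a reaction energy. The coarser rule, worked on this step, gives -29.4 kcal/mol where the calculation has -29.0 kcal/mol: 0.4 kcal/mol apart, inside the coarser rule's margin of 1.1 kcal/mol. The class's rule yields -33.9 kcal/mol plus 4.8 kcal/mol, that is -29.1 kcal/mol, and leaves 0.1 kcal/mol to the computed -29.0 kcal/mol: inside the class's margin of 0.6 kcal/mol; the nearer estimate is the class's.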